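`[Ru:3]<-1(<-[C]2N(CCN2c2c(cc(cc2C)C)C)c2c(C)cc(C)cc2C)(<-[CH2:6]=[CH:4]1C[C@@H]1[C@H]2[C@@H](C(C[C@H]2C[C@H]1O)=O)CC=C)(=[CH:1]c1ccc(cc1)F)([Cl:2])[Cl:5]`

Our organic partner is a pair of fused five-membered rings carrying a ketone, a hydroxyl and an allyl group; a methylene link runs from this frame to the terminal alkene C4-C6, and that alkene sits on Ru3. We put the whole step on the board: `[Ru:3]<-1(<-[C]2N(CCN2c2c(cc(cc2C)C)C)c2c(C)cc(C)cc2C)(<-[CH2:6]=[CH:4]1C[C@@H]1[C@H]2[C@@H](C(C[C@H]2C[C@H]1O)=O)CC=C)(=[CH:1]c1ccc(cc1)F)([Cl:2])[Cl:5]>>[Ru:3]1([Cl:5])([C@H:1]([CH2:6][C@@H:4]1C[C@@H]1[C@@H]2[C@H](C[C@H]1O)CC(=O)[C@H]2CC=C)c1ccc(cc1)F)([Cl:2])<-[C]1N(c2c(cc(cc2C)C)C)CCN1c1c(C)cc(cc1C)C`. The step is the closure of a four-membered ring from a ruthenium carbene and a bound alkene. On the same metal, C1 is the carbene carbon, and it bears a fluorophenyl ring. The ligands of Ru3 at the start include a dimesityl imidazolidinylidene carbene and two chloride ligands. In the drawing C1-C6 forms; the side-on hold of the alkene gives way to a bond from C4 to Ru3. The new ring holds Ru3, C1, C6 and C4, while the fused rings, with their ketone, hydroxyl and allyl group, stand apart from the atoms in play. Behind the energies and coordinates stands OrbMol v2, a neural network potential; OrbMol v2 aims to copy ωB97M-V/def2-TZVPD; a small network taught at that level on like steps corrected geometries and energies alike. The drawing leaves us several questions. How far apart are C1 and C6 at the top of the barrier? Does C6 keep in touch with the metal once the new ring exists? What happens to the angle between the chlorides? And what does the climb cost? We take the shape first, point by point, beginning with the atoms that join. At the top of the barrier C1-C6 is 2.08 Å, in the final form 1.57 Å. C4-C6 is 1.42 Å at the top of the barrier, against 1.36 Å in the starting form and 1.60 Å in the final form. Next we turn to the metal and its carbene carbon. Ru3-C1 goes from 1.83 Å in the starting form to 1.86 Å at the top of the barrier and to 1.97 Å in the final form. Ru3-C4 is 2.11 Å at the top of the barrier and 1.94 Å in the final form. At the end C6 touches Ru3, a contact that is not drawn; Ru3-C6 is 2.26 Å at the top of the barrier and 2.20 Å in the final form. At the top of the barrier the angle Cl5-Ru3-Cl2 comes to 173°; it is 169° in the starting form and 178° in the final form. Now we write the energies beside the shapes. The scale is gas-phase electronic energy, from the starting minimum. The step costs a 3.4 kcal/mol barrier. The barrier is that of one starting conformer. Counted from the start, the final form is 2.1 kcal/mol lower, and our profile gives 5.5 kcal/mol for the reverse step. The electronic energies hold no zero-point energy. All three points were computed with paired spins, as a singlet.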